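We have one bond to make and two to break in `C[C:9]1=[C:1](Oc2ccccc2)[CH2:4]O[CH2:3]1>>C[c:9]1[c:1](Oc2ccccc2)[cH:4]o[cH:3]1.[H][H]`: H4-H3 forms, while H4-C4 and C3-H3 break. The step drawn here, read from left to right, is a loss of dihydrogen from a five-membered ring (a 1,4-elimination across the ring). Let us read the ring before anything else. It holds five atoms: the oxygen, C3, C4, C1 and C9. C3 and C4 are the two carbons joined to the oxygen, and each gives up one hydrogen. C1 carries the phenoxy group and C9 the methyl group. In the drawn product, C4-C1 and C9-C3 gain double-bond character, and C1-C9 drops to a single bond.

How high is the saddle point between these two ends? And when we say "the barrier", which number do we mean? We need a convention to start from: unless something else is named, an energy here is an electronic energy at ωB97M-V/def2-TZVP on geometries from B3LYP-D3(BJ)/def2-SVP in the gas phase, and a barrier is counted from the reactant at its lowest located minimum. For our step the calculation finds a barrier in electronic energy above the reactant at its lowest located minimum at ωB97M-V/def2-TZVP//B3LYP-D3(BJ)/def2-SVP in the gas phase that comes to 54.6 kcal/mol.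

Now let us walk through the kinds of energy, one at a time. The first stop on our board is a barrier in electronic energy with zero-point energy above the reactant at its lowest located minimum at ωB97M-V/def2-TZVP//B3LYP-D3(BJ)/def2-SVP in the gas phase that comes to 50.1 kcal/mol. Next we write down a barrier in enthalpy above the reactant at its lowest located minimum at ωB97M-V/def2-TZVP//B3LYP-D3(BJ)/def2-SVP in the gas phase that comes to 49.6 kcal/mol. The free energy brings us to a barrier in free energy (harmonic, 1 atm) above the reactant at its lowest located minimum at ωB97M-V/def2-TZVP//B3LYP-D3(BJ)/def2-SVP in the gas phase that comes to 51.1 kcal/mol.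

What happens when we treat the soft vibrations differently? In the treatment after Grimme, each vibration's entropy lies between that of a harmonic oscillator and that of a free rotor, the softer the vibration, the closer to the rotor, while zero-point energy and enthalpy stay harmonic. With that treatment we reach a barrier in free energy (low modes after Grimme, 1 atm) above the reactant at its lowest located minimum at ωB97M-V/def2-TZVP//B3LYP-D3(BJ)/def2-SVP in the gas phase that comes to 50.8 kcal/mol.

Does the standard state touch these numbers? The harmonic treatment stands at a barrier in free energy (harmonic, 1 M) above the reactant at its lowest located minimum at ωB97M-V/def2-TZVP//B3LYP-D3(BJ)/def2-SVP in the gas phase that comes to 51.1 kcal/mol. The treatment after Grimme stands at a barrier in free energy (low modes after Grimme, 1 M) above the reactant at its lowest located minimum at ωB97M-V/def2-TZVP//B3LYP-D3(BJ)/def2-SVP in the gas phase that comes to 50.8 kcal/mol.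

What do other levels make of the same structures? On the geometries optimised at B3LYP-D3(BJ)/def2-SVP, the saddle point's and those of the minima on both sides, the barrier in electronic energy above the reactant at its lowest located minimum in the gas phase comes to 51.6 kcal/mol at B3LYP-D3(BJ)/def2-SVP, 56.2 kcal/mol at M06-2X/6-311+G(d,p), 56.1 kcal/mol at ωB97X-D/6-311+G(d,p) and 54.6 kcal/mol at ωB97M-V/def2-TZVP. We take the shifts one by one: in electronic energy in the gas phase, the change from B3LYP-D3(BJ)/def2-SVP to M06-2X/6-311+G(d,p)//B3LYP-D3(BJ)/def2-SVP raises the barrier, counted from the reactant at its lowest located minimum, by 4.6 kcal/mol. Next, in electronic energy in the gas phase, the change from B3LYP-D3(BJ)/def2-SVP to ωB97X-D/6-311+G(d,p)//B3LYP-D3(BJ)/def2-SVP raises the barrier, counted from the reactant at its lowest located minimum, by 4.5 kcal/mol.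

Where does the step lead? The step has a 14.1 kcal/mol reaction energy in electronic energy between the minima at the two ends of the path at B3LYP-D3(BJ)/def2-SVP in the gas phase. It also has a 15.9 kcal/mol reaction energy in electronic energy between the minima at the two ends of the path at ωB97M-V/def2-TZVP//B3LYP-D3(BJ)/def2-SVP in the gas phase.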